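`CN(C)[CH2:1][C:4]#[N:9]`

Two bonds change in this step: C1-C4 breaks and C1-N9 forms. The reactant `CN(C)[CH2:1][C:4]#[N:9]` carries a cyano group on the methylene carbon C1, which is also bonded to the nitrogen of a dimethylamino group. In the product `CN(C)[CH2:1][N+:9]#[C-:4]` the same two-atom unit is attached to C1 through N9, and the drawn structure places a positive formal charge on N9 and a negative one on C4. The triple bond between C4 and N9 is drawn in both structures, so the unit stays whole and only its point of attachment to C1 is exchanged. The dimethylamino group is drawn unchanged on both sides of the arrow. Written out with its labels, the step is `CN(C)[CH2:1][C:4]#[N:9]>>CN(C)[CH2:1][N+:9]#[C-:4]`.

The saddle point and the minima on both sides of it were optimised at B3LYP-D3(BJ)/def2-SVP in the gas phase. Every other level enters as a single point on those geometries. Three questions are open. How high is the barrier of this exchange at the level of the geometries? What do the other two levels give for the same saddle point? What is the contribution of the dispersion term? An energy needs a convention before it can be read: the level is B3LYP-D3(BJ)/def2-SVP in the gas phase and the energies are given in electronic energy, unless something else is named; a barrier is counted from the minimum at the reactant end of the path.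

The barriers come before anything else, with the geometries' own level in front, then the same functional and basis set with the dispersion term left out, then the remaining level. In the calculation, on the geometries optimised at B3LYP-D3(BJ)/def2-SVP, the saddle point's and those of the minima on both sides, the barrier in electronic energy above the minimum at the reactant end of the path in the gas phase comes to 45.7 kcal/mol at B3LYP-D3(BJ)/def2-SVP, 46.6 kcal/mol at B3LYP/def2-SVP and 44.7 kcal/mol at M06-2X/def2-TZVP.

The reaction energies are taken in the same order of levels. For the exchange of C4 for N9 at C1, the optimised minima yield a reaction energy of 16.9 kcal/mol in electronic energy between the minima at the two ends of the path at B3LYP-D3(BJ)/def2-SVP in the gas phase. The single points leaving out the dispersion term give a reaction energy of 17.1 kcal/mol in electronic energy between the minima at the two ends of the path at B3LYP/def2-SVP//B3LYP-D3(BJ)/def2-SVP in the gas phase. The third level returns a reaction energy of 16.9 kcal/mol in electronic energy between the minima at the two ends of the path at M06-2X/def2-TZVP//B3LYP-D3(BJ)/def2-SVP in the gas phase.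

What remains is the part of the dispersion term in the barrier: at B3LYP-D3(BJ)/def2-SVP, in electronic energy, the D3(BJ) dispersion term moves the barrier, counted from the minimum at the reactant end of the path, by 0.9 kcal/mol, which counts as about the same.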